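`C[B:3](C)[O:9][CH:5]=[CH2:8].c1csc([CH:6]=[O:2])c1`

Six atoms make up the ring in which the bonds change: B3, O9, C5, C8, C6 and O2. Drawn out, the step is `C[B:3](C)[O:9][CH:5]=[CH2:8].c1csc([CH:6]=[O:2])c1>>C[B:3](C)[O:2][C@H:6](c1cccs1)[CH2:8][CH:5]=[O:9]`.

The step drawn here, read from left to right, is an aldol addition of a boron enolate to an aldehyde over a ring of six in which boron passes from the enolate's oxygen to the aldehyde's.

Partner A is `[CH2:8]=[CH:5][O:9][B:3](C)C`, which bears B3, C5, C8 and O9, and partner B is `[O:2]=[CH:6]c1cccs1`, which bears O2 and C6. B3 carries two methyl groups and is joined to O9. O9 is joined to C5, which carries one hydrogen and is double-bonded to C8, and C8 holds two hydrogens. On the other molecule, C6 carries one hydrogen and a thienyl ring and is double-bonded to O2.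

Which bonds have to change? Two bonds form, C8-C6 and B3-O2, and one breaks, O9-B3. Along the way C8-C5 drops to a single bond, C5-O9 rises to a double bond, and O2-C6 drops to a single bond. Does the passage of boron run with the new carbon-carbon bond, or apart from it?

How long are the three bonds at the saddle point? The optimised structure has C8-C6 at 2.11 Å and B3-O2 at 1.54 Å and O9-B3 at 1.55 Å at the transition state. The ring of six atoms there has the chair shape.

How far has each of the three bonds travelled by then? The charges are IAO charges and the bond orders are of Wiberg's kind, in the IAO basis, at B3LYP-D3(BJ)/def2-SVP. C8-C6 has covered 42% of the way to its product bond order at the transition state, and B3-O2 has covered 46% of the way to its product bond order. O9-B3 has covered 26% of the way to its product bond order. At the transition state, B3-O2 and C8-C6 are about equally far along, and at the transition state, O9-B3 is less advanced than B3-O2.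

Where does this place the saddle point between the two ends of the path? The three forming and breaking bonds have made 38% of their change in bond order on average at the transition state, and the saddle point is early. The calculation also assigns it a synchronicity of 0.85 at the transition state.

Which partner gives electrons as the ring closes? Among the frontier orbitals, the gap from the HOMO of partner A to the LUMO of partner B at B3LYP-D3(BJ)/def2-SVP, 4.8 eV, is smaller than the gap from the HOMO of partner B to the LUMO of partner A at B3LYP-D3(BJ)/def2-SVP, 7.1 eV. In the charges, partner B has given up 0.03 e of charge at the transition state, and partner A has taken up 0.03 e of charge at the transition state.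

What does it cost to bend each partner into shape? Energies enter the account here. Unless the sentence names something else, read every energy as electronic energy at ωB97M-V/def2-TZVP on geometries from B3LYP-D3(BJ)/def2-SVP in the gas phase and every barrier as measured from the separated molecules. For the two partners, the electronic distortion energy of partner A at B3LYP-D3(BJ)/def2-SVP in the gas phase, 47.7 kcal/mol, is larger than that of partner B, 13.5 kcal/mol. Between the partners so bent, the calculation arrives at an electronic interaction energy of -61.1 kcal/mol between the two distorted partners at the transition state at B3LYP-D3(BJ)/def2-SVP in the gas phase.

How high is the pass over which the step runs? The step has a barrier of 5.4 kcal/mol in electronic energy above the separated molecules at ωB97M-V/def2-TZVP//B3LYP-D3(BJ)/def2-SVP in the gas phase.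

And where does the step end? The two sides of the drawn equation are separated by a reaction energy of -22.9 kcal/mol in electronic energy between the separate, relaxed molecules of the two sides at ωB97M-V/def2-TZVP//B3LYP-D3(BJ)/def2-SVP in the gas phase.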